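`CO[C:6]1=[C:4](Cl)[CH2:5][O:2][C:3](=O)[CH2:8]1>>CO[C:6]([C:4](Cl)=[CH2:5])=[CH2:8].O=[C:3]=[O:2]`

`COc1cccc([C:6]2=[C:4](Cl)[CH2:5][O:2][C:3](=O)[CH2:8]2)c1>>COc1cccc([C:6]([C:4](Cl)=[CH2:5])=[CH2:8])c1.O=[C:3]=[O:2]`

As drawn, from left to right, either reaction is a retro-hetero-Diels-Alder loss of carbon dioxide from a 3,6-dihydro-2-pyranone to a diene.

The methoxy member and the 3-methoxyphenyl member share one kind of ring: six atoms, with an ester group built into it and a carbon-carbon double bond that bears a chlorine atom. Read round the ring by its labels, C6 is double-bonded to C4, C4 carries the chlorine and is bonded to the methylene carbon C5, C5 is bonded to the ring oxygen O2, O2 to the carbonyl carbon C3, C3 to the methylene carbon C8, and C8 back to C6. Two bonds break: C8-C3 and C5-O2. No bond forms between atoms that are apart in the reactant. The remaining changes are changes of bond order: C8-C6 rises to a double bond, C4-C5 rises to a double bond, O2-C3 rises to a double bond, and C6-C4 drops to a single bond. The one group that is changed stands on C6. In the methoxy member it is a methoxy group attached through its oxygen; in the 3-methoxyphenyl member it is a benzene ring attached through a ring carbon, with a methoxy group meta to that carbon. C6 is directly bonded to C8, an end of the breaking bond C8-C3, so the group sits next to an atom that loses a bond. The products are carbon dioxide, made up of C3, O2 and the carbonyl oxygen, and an open-chain diene with C5 and C8 as its methylene ends, the chlorine on C4 and the changed group on C6.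

The kind of energy and the medium stay the same throughout: electronic energy, in the gas phase; which barrier is the lower is said only for gaps over 1.0 kcal/mol; both members' barriers are counted from the reactant at its lowest located minimum; both levels are asked on one set of geometries, optimised at B3LYP-D3(BJ)/def2-SVP. For the methoxy member the barrier at B3LYP/def2-SVP is 33.3 kcal/mol, for the 3-methoxyphenyl member it is 40.7 kcal/mol: the methoxy member has the lower one, by 7.4 kcal/mol. At B3LYP-D3(BJ)/def2-SVP, the methoxy member has a barrier of 32.5 kcal/mol and the 3-methoxyphenyl member one of 39.2 kcal/mol; the gap is 6.7 kcal/mol, and the lower barrier is the methoxy member's. From B3LYP/def2-SVP to B3LYP-D3(BJ)/def2-SVP the methoxy member's barrier moves by -0.8 kcal/mol and the 3-methoxyphenyl member's by -1.5 kcal/mol: the gap (the 3-methoxyphenyl member's barrier less the methoxy member's) goes from +7.4 kcal/mol to +6.7 kcal/mol and so moves by 0.7 kcal/mol. With 387 pairs of 306 reactions of this class counted, barriers move by 0.9 kcal/mol in the median, gaps by 0.4 kcal/mol, each taken without its sign; in eight of ten pairs the gap moves by 1.0 kcal/mol at most; where the gap is called at B3LYP/def2-SVP, in 253 pairs, the order holds at B3LYP-D3(BJ)/def2-SVP in 236, turns in none and is too close to call in 17; this pair is among those counted. When a further pair of the class is taken up, the gap at B3LYP-D3(BJ)/def2-SVP is usually found within 1.0 kcal/mol of the gap at B3LYP/def2-SVP; a barrier by itself moves by 0.9 kcal/mol in the median, at least twice as far as a gap (0.4 kcal/mol); what is counted is how the change of level carries through a pair, not the error of either level. Here the gap moves by 0.7 kcal/mol and so lies within the 1.0 kcal/mol that eight of ten keep; and the order stands: the lower barrier is the methoxy member's at B3LYP/def2-SVP and at B3LYP-D3(BJ)/def2-SVP.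

How often such an estimate holds was counted on some computed cases of the class; for further cases it may hold less often.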